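The forecaster's first thought on seeing `CC(C)(C)/[CH:9]=[CH:7]/[CH:2]=[CH2:1].FC(F)[CH:8]=[O:5]>>CC(C)(C)[C@H:9]1[CH:7]=[CH:2][CH2:1][C@@H:8](C(F)F)[O:5]1` was of the two fluorines next to the carbonyl, which should make this aldehyde strongly electrophilic. As drawn, from left to right, this step is a hetero-Diels-Alder reaction of a diene with a heterodienophile. Partner A is `[CH2:1]=[CH:2]/[CH:7]=[CH:9]/C(C)(C)C`, which bears C1, C2, C7 and C9, and partner B is `[O:5]=[CH:8]C(F)F`, which bears O5 and C8. What can be read straight off the drawing? The bonds that must form are C1-C8 and C9-O5, and the product holds a ring of six atoms, with the tert-butyl group on C9 and the difluoromethyl group on C8.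

The forecaster reasoned that C1 should carry the largest share of the highest occupied orbital of the diene. It expected C1 to bond to C8 most completely. The forecaster reasoned that the oxygen would be the less reactive end and that the tert-butyl group would hinder approach at C9. It expected C9-O5 to stay appreciably longer than C1-C8 at the transition state. The forecaster pictured a ring geometry roughly between open and closed, and it concluded that the transition state should be central. The forecaster reasoned that the fluorines should lower the barrier, and it thought that the lack of any acid on the carbonyl should keep that barrier from going lower still.

What has to be known first? How far apart are C1 and C8 at the transition state? The optimised structure has C1-C8 measuring 2.02 Å at the transition state. The forecast of 2.05 Å for C1-C8 came out 0.03 Å too long, which counts as a hit. And C9 and O5? The structure shows C9-O5 measuring 2.17 Å. The forecast of 2.45 Å for C9-O5 came out 0.28 Å too long. A distance needs a yardstick: what do these two bonds measure in the finished ring? Next come C1-C8 measuring 1.53 Å at the product end of the path and C9-O5 measuring 1.43 Å.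

Distances alone leave open how much bonding is present. Bond orders are Wiberg bond orders in the IAO basis and charges are IAO charges, at B3LYP-D3(BJ)/def2-SVP. The calculation finds a C1-C8 bond order of 0.46 at the transition state and a C9-O5 bond order of 0.27. What of the bonds inside each partner? Partner A shows a C2-C7 bond order of 1.40, a C1-C2 bond order of 1.41 and a C7-C9 bond order of 1.48. Partner B shows a C8-O5 bond order of 1.47. How far has each forming bond travelled from its start? C1-C8 stands at 46% of its change in bond order, and C9-O5 stands at 28% of its change in bond order. C1-C8 is further along than C9-O5 at the transition state. The two forming bonds have made 37% of their change in bond order on average at the transition state, alongside a synchronicity of 0.76 at the transition state. The blind forecast that the transition state would be central does not hold: this is an early transition state. Along the path the bonds change in one stage.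

Has charge moved between the partners by this point? Partner A has given up 0.28 e of charge at the transition state, and partner B has taken up 0.28 e of charge at the transition state. What does the oxygen itself show? The calculation sets O5 with a charge of -0.35 e at the reactant end of the path beside O5 with a charge of -0.47 e at the transition state.

Now the energies. Unless something else is named, an energy here is an enthalpy at ωB97M-V/def2-TZVP on geometries from B3LYP-D3(BJ)/def2-SVP in the gas phase and a barrier is counted from the separated molecules. Which pair of orbitals stands nearer? The frontier levels in question are the HOMO of partner A at -6.2 eV at B3LYP-D3(BJ)/def2-SVP and the LUMO of partner B at -1.9 eV at B3LYP-D3(BJ)/def2-SVP. The gap from the HOMO of partner A to the LUMO of partner B at B3LYP-D3(BJ)/def2-SVP, 4.3 eV, is smaller than the gap from the HOMO of partner B to the LUMO of partner A at B3LYP-D3(BJ)/def2-SVP, 7.1 eV. What does it cost to bring each partner into the shape it has at the transition state? The electronic distortion energy of partner A at B3LYP-D3(BJ)/def2-SVP in the gas phase, 24.0 kcal/mol, is larger than that of partner B, 13.6 kcal/mol. And what comes back once the two meet? The 24.0 kcal/mol of electronic energy to distort partner A, the 13.6 kcal/mol of electronic energy to distort partner B and the electronic interaction energy of -28.3 kcal/mol between them add up to the barrier of 9.3 kcal/mol in electronic energy above the separated molecules at B3LYP-D3(BJ)/def2-SVP in the gas phase. Does the surrounding medium matter for this figure? At B3LYP-D3(BJ)/def2-SVP, in electronic energy, the SMD (solvation model based on density) continuum model of acetonitrile in place of the gas phase moves the barrier, counted from the separated molecules, by 0.3 kcal/mol: the two values count as about the same. What does the whole step deliver? The calculation arrives at a -32.0 kcal/mol reaction energy between the separate, relaxed molecules of the two sides, in enthalpy at ωB97M-V/def2-TZVP//B3LYP-D3(BJ)/def2-SVP in the gas phase. That leaves the last question, how high the climb itself is, and how much it depends on the method. On the geometries optimised at B3LYP-D3(BJ)/def2-SVP, the saddle point's and those of the minima on both sides, the barrier in enthalpy above the separated molecules in the gas phase comes to 10.4 kcal/mol at B3LYP-D3(BJ)/def2-SVP, 12.6 kcal/mol at M06-2X/6-31G(d), 16.6 kcal/mol at ωB97X-D/6-311+G(d,p), 18.5 kcal/mol at ωB97X-D/def2-TZVP and 16.8 kcal/mol at ωB97M-V/def2-TZVP. The blind forecast of 23.5 kcal/mol for the barrier in enthalpy above the separated molecules at ωB97M-V/def2-TZVP//B3LYP-D3(BJ)/def2-SVP in the gas phase came out 6.7 kcal/mol too high.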